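`C[Si](C)(C)O[C:3]1=[CH:2][CH:1]=[CH:5]C1.N#C[C:4]#[CH:9]`

What happens to this reaction when the group on C3 is trimethylsiloxy in one case and tert-butyl in the other?

Let us begin with the drawings. The trimethylsiloxy member is `C[Si](C)(C)O[C:3]1=[CH:2][CH:1]=[CH:5]C1.N#C[C:4]#[CH:9]>>C[Si](C)(C)O[C@:3]12C[C@H:5]([CH:1]=[CH:2]1)[CH:9]=[C:4]2C#N`, and the tert-butyl member is `CC(C)(C)[C:3]1=[CH:2][CH:1]=[CH:5]C1.N#C[C:4]#[CH:9]>>CC(C)(C)[C@:3]12C[C@H:5]([CH:1]=[CH:2]1)[CH:9]=[C:4]2C#N`. In each, the diene is a five-membered ring with one double bond between C3 and C2 and another between C1 and C5, and a methylene closes the ring between C5 and C3. The alkyne has two reacting carbons: C4 carries the cyano group and C9 carries a hydrogen. Two bonds form, C3-C4 and C5-C9. Meanwhile C2-C1 rises to a double bond, while C3-C2 and C1-C5 each drop to a single bond and C4-C9 drops from a triple to a double bond.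

Now look at where the change sits. The varied group stands directly on C3, an atom that gains a bond. It is attached through an oxygen atom in one member and through a carbon bearing three methyl groups in the other. C5, the other end of the diene, carries a hydrogen in both. Nothing else differs between the two drawings.

That leaves several questions open. How high is the barrier in each member? How far has each new bond come at the transition state? What charge sits on each end of the diene? Where does the step end?

Take the barrier to begin with, and first the convention: unless the sentence names something else, read every energy as electronic energy at ωB97M-V/def2-TZVP on geometries from B3LYP-D3(BJ)/def2-SVP in the gas phase and every barrier as measured from the separated molecules. In the calculation, going from the trimethylsiloxy member to the tert-butyl member raises the barrier in electronic energy above the separated molecules at ωB97M-V/def2-TZVP//B3LYP-D3(BJ)/def2-SVP in the gas phase by 3.8 kcal/mol, from 11.7 kcal/mol to 15.5 kcal/mol.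

Before we look at the two transition states, we need one more convention: the charges are IAO charges and the bond orders are of Wiberg's kind, in the IAO basis, at B3LYP-D3(BJ)/def2-SVP. As for their place on the path, the transition state is early in both members.

The group stands on C3, so the bond to ask about is C3-C4. How does it compare with C5-C9 in each member? Here C5-C9 is further along than C3-C4 at the transition state of the trimethylsiloxy member, and at the transition state of the tert-butyl member, C3-C4 is less advanced than C5-C9.

How evenly do the two new bonds change? On this point, the synchronicity at the transition state of the tert-butyl member, 0.53, is larger than that at the transition state of the trimethylsiloxy member, 0.37. Turning to the overall progress and the alkyne carbons, the two members are about the same in the mean share of their change in bond order that the two forming bonds have made, the charge on C4 and the charge on C9, all at the transition state.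

What about the two ends of the diene? At the substituted end, the charge on C3 at the transition state of the trimethylsiloxy member, 0.27 e, is more positive than that at the transition state of the tert-butyl member, 0.06 e. At the opposite end, the charge on C5 at the transition state of the trimethylsiloxy member, -0.14 e, is more negative than that at the transition state of the tert-butyl member, -0.11 e.

Where does the step end? For the two products, the reaction energy in electronic energy between the separate, relaxed molecules of the two sides at ωB97M-V/def2-TZVP//B3LYP-D3(BJ)/def2-SVP in the gas phase for the trimethylsiloxy member, -39.5 kcal/mol, and that for the tert-butyl member, -40.3 kcal/mol, are about the same.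

There is one further pair of barriers to set beside the first.

The barrier in electronic energy above the separated molecules at B3LYP-D3(BJ)/def2-SVP in the gas phase for the tert-butyl member, 8.3 kcal/mol, is higher than that for the trimethylsiloxy member, 2.2 kcal/mol.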